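Of the two new bonds in this product, which one comes into being ahead of the other? The step as drawn is `[CH:4]#[N+:2][CH2-:1].CC[C:8](C(F)(F)F)=[O:9]>>CC[C@@:8]1(C(F)(F)F)[CH:4]=[N:2][CH2:1][O:9]1`. As drawn, from left to right, this step is a 1,3-dipolar cycloaddition of a nitrile ylide to a carbonyl group. Partner A is `[CH:4]#[N+:2][CH2-:1]`, which bears C1, N2 and C4, and partner B is `CC[C:8](=[O:9])C(F)(F)F`, which bears C8 and O9.

The product is a five-membered ring that holds one nitrogen and one oxygen. Two bonds form, C4-C8 and C1-O9, and in the same step C8-O9 drops to a single bond and N2-C4 goes from a triple to a double bond. C8 bears an ethyl group and a trifluoromethyl group, C4 carries one hydrogen, and C1 is a methylene end with two. Each end of partner A has its own atom to reach: C4 goes to the carbon of the carbonyl group, C1 to its oxygen. Do the two bonds grow in step, or does one run on alone? Which partner supplies electrons as they meet? And how high is the climb?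

Start with the saddle point, a structure with a single imaginary frequency of 242i cm-1. The optimised geometry has C4-C8 at 2.12 Å and C1-O9 at 2.47 Å at the transition state. For scale, the path ends with a C4-C8 distance of 1.53 Å at the product end of the path and a C1-O9 distance of 1.43 Å. How much bonding does each contact already carry? The charges are IAO charges and the bond orders are of Wiberg's kind, in the IAO basis, at B3LYP-D3(BJ)/def2-SVP. In these terms the saddle point has C4-C8 with a bond order of 0.35 at the transition state and C1-O9 with a bond order of 0.15. Measured against the whole path, C4-C8 stands at 33% of its change in bond order, and C1-O9 stands at 14% of its change in bond order. Along the path C4-C8 changes before C1-O9. Of the stretching of the two forming bonds in the imaginary mode, C4-C8 makes up 60%. Among the existing bonds, the calculation has C8-O9 with a bond order of 1.60 at the transition state and N2-C1 with a bond order of 1.61. Where on the path does this structure lie, and how many stages does the path have? The saddle point is early, and the path has a single stage.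

Now the electrons: which way do they travel between the partners? The frontier orbitals offer two routes, and the gap from the HOMO of partner B to the LUMO of partner A at B3LYP-D3(BJ)/def2-SVP, 7.4 eV, is larger than the gap from the HOMO of partner A to the LUMO of partner B at B3LYP-D3(BJ)/def2-SVP, 4.2 eV. In the charges, partner A has given up 0.30 e of charge at the transition state, and partner B has taken up 0.30 e of charge at the transition state. The oxygen of the carbonyl group, O9, carries -0.39 e on O9 at the reactant end of the path and then -0.49 e on O9 at the transition state.

What remains is the energy. The level is ωB97X-D/def2-TZVP//B3LYP-D3(BJ)/def2-SVP in the gas phase and the energies are given in free energy (low modes after Grimme, 1 atm), unless something else is named; a barrier is counted from the complex of the two partners. For this step the calculation gives a 5.8 kcal/mol barrier in free energy (low modes after Grimme, 1 atm) above the complex of the two partners at ωB97X-D/def2-TZVP//B3LYP-D3(BJ)/def2-SVP in the gas phase. And where does the step end? The path closes with a reaction energy of -48.2 kcal/mol in free energy (low modes after Grimme, 1 atm) between the minima at the two ends of the path at ωB97X-D/def2-TZVP//B3LYP-D3(BJ)/def2-SVP in the gas phase.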